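`COC[N:1]=[N+:9]=[N-:7].C/[CH:6]=[CH:8]/[N+](=O)[O-]>>COC[N:1]1[N:9]=[N:7][C@@H:6](C)[C@@H:8]1[N+](=O)[O-]`

`CC[N:1]=[N+:9]=[N-:7].C/[CH:6]=[CH:8]/[N+](=O)[O-]>>CC[N:1]1[N:9]=[N:7][C@@H:6](C)[C@@H:8]1[N+](=O)[O-]`

The two reactions drawn here belong to one class: read from left to right, each is a 1,3-dipolar cycloaddition of an azide to an alkene.

One swap separates the two drawings: the group on N1 is methoxymethyl in the methoxymethyl member and ethyl in the ethyl member. Both groups reach N1 through a methylene carbon; the other neighbour of that carbon is the methoxy oxygen in the methoxymethyl member and a methyl carbon in the ethyl member. Everything else is shared. In the azide chain, N1 carries the group, N9 is the middle nitrogen with the formal plus charge, and N7 is the terminal nitrogen with the formal minus charge. The partner in both is a nitroalkene with the double bond C6-C8, a methyl group on C6 and the nitro group on C8. Two new bonds form, N1-C8 and N7-C6. N1-N9 drops to a single bond, and so does C8-C6. Nothing is drawn as breaking. The changed group therefore sits directly on an atom that gains a bond. Each product is a five-membered ring of N1, N9, N7, C6 and C8, with a double bond between N9 and N7.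

The kind of energy and the medium stay the same throughout: electronic energy, in the gas phase; two barriers that lie 1.0 kcal/mol or less apart count as too close to call; the zero of both barriers is the separated molecules; the geometries come from B3LYP-D3(BJ)/def2-SVP for both levels.

The methoxymethyl member comes to a barrier of 11.3 kcal/mol at B3LYP-D3(BJ)/def2-SVP, the ethyl member to one of 10.6 kcal/mol: 0.7 kcal/mol apart, and so too close to call.

At B3LYP-D3(BJ)/def2-TZVP the calculation gives 17.7 kcal/mol for the methoxymethyl member and 16.2 kcal/mol for the ethyl member; between the two lies a gap of 1.5 kcal/mol, the ethyl member being the lower.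

The methoxymethyl member's barrier moves by +6.4 kcal/mol from B3LYP-D3(BJ)/def2-SVP to B3LYP-D3(BJ)/def2-TZVP, the ethyl member's by +5.6 kcal/mol: the gap (the ethyl member's barrier less the methoxymethyl member's) goes from -0.7 kcal/mol to -1.5 kcal/mol and so moves by 0.8 kcal/mol.

Over 837 counted pairs, made of 758 reactions of this class, 4.2 kcal/mol is the median size of a barrier's move and 0.5 kcal/mol that of a gap's; eight of ten gaps move by 1.0 kcal/mol or less; where the gap is called at B3LYP-D3(BJ)/def2-SVP, in 487 pairs, the order holds at B3LYP-D3(BJ)/def2-TZVP in 395, turns in none and is too close to call in 92; this pair is one of those counted.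

For a further pair of this class, the gap at B3LYP-D3(BJ)/def2-SVP carries over to B3LYP-D3(BJ)/def2-TZVP as it is, within 1.0 kcal/mol in eight cases of ten; a single barrier is another matter: its median move, 4.2 kcal/mol, is at least twice the gap's, 0.5 kcal/mol; these numbers are on the change of level alone, not on how true either level is.

Worked on this pair: a move of 0.8 kcal/mol, within the allowance of 1.0 kcal/mol; too close to call at B3LYP-D3(BJ)/def2-SVP, the pair's order is called at B3LYP-D3(BJ)/def2-TZVP: the ethyl member has the lower barrier.

How often such an estimate holds was counted on some computed cases of the class; for further cases it may hold less often.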